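At the reactant end of the path stands `C/[CH:4]=[C:7]1\C[C:9](=[C:6]=O)O1`, with every bond still as drawn. A four-membered ring holds an oxygen, C7, a methylene carbon and C9. Two double bonds point out of that ring. C7 carries one to C4, the carbon that bears the methyl group. C9 carries the other to C6, the ketene carbon, which is itself doubly bonded to its own oxygen.

The product is `C[CH:4]1[C:6](=O)[C:9]23C[C:7]21O3`. Reading one structure against the other names the changes. C9-C7 forms across the ring. C4-C6 forms between the two outer carbons. C9-C6 drops to a single bond, and C7-C4 drops to a single bond as well. The four reacting atoms C4, C7, C9 and C6 make up a ring of four atoms at the transition state.

Three things are open. Where do the atoms stand at the start of the stretch in which the bonds change, and what has the energy come to there? Where on that stretch does the transition state lie, and how high is it? Which of the two new bonds has come further at that point?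

Two conventions are needed for the answers. For the energies, what follows is electronic energy at B3LYP-D3(BJ)/def2-SVP in the gas phase wherever nothing else is named, with each barrier counted from the minimum at the reactant end of the path. For the bonds, bond orders are Wiberg bond orders in the IAO basis.

The thing to look at near the start of the stretch is the pair of gaps that have to close, one across the ring and one between the outer carbons. In the calculation, 6% into the stretch of the path in which the bonds change, the electronic energy at B3LYP-D3(BJ)/def2-SVP in the gas phase stands at 58.4 kcal/mol above the minimum at the reactant end of the path; C9-C7 is 1.92 Å long (bond order 0.06), C4-C6 is 2.35 Å long (0.10).

Next comes the place of the saddle point. On this path the transition state lies at 37% of the stretch of the path in which the bonds change. As a verdict on its character, judged by how far the bond changes have come, the transition state is early.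

How high is it? The computed path has a barrier of 66.2 kcal/mol in electronic energy above the minimum at the reactant end of the path at B3LYP-D3(BJ)/def2-SVP in the gas phase. A second level on the same geometry gives a barrier of 61.1 kcal/mol in electronic energy above the minimum at the reactant end of the path at ωB97M-V/def2-TZVP//B3LYP-D3(BJ)/def2-SVP in the gas phase.

Now the two new bonds at the top. C4-C6 is further along than C9-C7 at the transition state. As for the course as a whole, the path has a single stage.

What remains is the product end of the stretch, where the same two distances and their bond orders are the things to read. There, 95% into the stretch of the path in which the bonds change, the electronic energy at B3LYP-D3(BJ)/def2-SVP in the gas phase stands at 42.1 kcal/mol above the minimum at the reactant end of the path; C9-C7 is 1.64 Å long (bond order 0.70), C4-C6 is 1.60 Å long (0.91).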